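A: The forecaster could see the structures and which bonds change, along with the level and the medium. No number of the calculation reached it.

B: Then put the step in front of me.

A: The step as drawn is `C[S@@:8]([CH2:4][CH:1]=[CH2:6])=[N:9]C=O>>C[S:8][N:9](C=O)[CH2:6][CH:1]=[CH2:4]`. The step drawn here, read from left to right, is a [2,3] rearrangement of an allyl sulfilimine to an N-allyl sulfenamide.

B: What can anyone read off the drawing?

A: S8 carries a methyl group, the allyl group through C4, and a double bond to N9. N9 bears a formyl group. C1 joins C4 to the alkene end, C6. In the product N9 holds C6 and the formyl group and stays bonded to S8, which keeps its methyl group. So C6-N9 forms and C4-S8 breaks. C1-C4 rises to a double bond, and C6-C1 and S8-N9 drop to single bonds.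

B: What did the forecaster make of that?

A: The forecaster reasoned that the charge separation of the sulfilimine would be relieved as sulfur became divalent and nitrogen neutral. The forecaster concluded that the step should be clearly exothermic and that the transition state should be early.

B: And the height of the barrier?

A: The forecaster argued that the formyl group on N9 should dampen the nucleophilicity of that nitrogen and raise the barrier somewhat. The forecaster judged that the methyl on sulfur and the plain allyl fragment would leave the cyclic array open. The forecaster guessed one figure for the barrier from those points.

B: And the two distances at the saddle point?

A: The forecaster reasoned that the weak carbon-sulfur bond and the exothermic step should put the cleavage forward in relative terms. The forecaster expected the absolute stretch of C4-S8 to stay moderate. The forecaster thought that C6-N9 should still be long, since the nitrogen would have only begun to engage the alkene end.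

B: Now the calculation. How high is the climb?

A: Energies are given in electronic energy at ωB97X-D/def2-TZVP//B3LYP-D3(BJ)/def2-SVP in the gas phase, unless something else is named, and a barrier is counted from the minimum at the reactant end of the path. Keeping the structures of the saddle point and of the minima on both sides as B3LYP-D3(BJ)/def2-SVP gave them, the barrier in electronic energy above the minimum at the reactant end of the path in the gas phase is 16.0 kcal/mol at B3LYP-D3(BJ)/def2-SVP, 22.8 kcal/mol at M06-2X/6-31G(d), 24.8 kcal/mol at M06-2X/def2-TZVP, 21.7 kcal/mol at ωB97X-D/def2-SVP and 25.0 kcal/mol at ωB97X-D/def2-TZVP. The blind forecast of 20.0 kcal/mol for the barrier in electronic energy above the minimum at the reactant end of the path at ωB97X-D/def2-TZVP//B3LYP-D3(BJ)/def2-SVP in the gas phase lies 5.0 kcal/mol under the calculated value.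

B: And where does the step end up?

A: The step comes out with a reaction energy of -19.2 kcal/mol in electronic energy between the minima at the two ends of the path at ωB97X-D/def2-TZVP//B3LYP-D3(BJ)/def2-SVP in the gas phase.

B: What kind of saddle point is this?

A: The optimised structure has a single imaginary frequency of 243i cm-1. The path runs in one stage. Of the stretching of the two forming and breaking bonds in the imaginary mode, C6-N9 makes up 52%.

B: Take the breaking bond from its starting point.

A: The calculated structures have C4-S8 at 1.88 Å at the reactant end of the path and C4-S8 at 2.34 Å at the transition state. For the breaking bond, the forecast of 2.35 Å for C4-S8 is 0.01 Å longer than the calculated value and counts as a hit.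

B: And the forming bond?

A: The calculation next has C6-N9 at 2.39 Å. The forecast of 2.15 Å for C6-N9 is 0.24 Å shorter than the calculated value. The finished bond stands with C6-N9 at 1.46 Å at the product end of the path.

B: Then the electrons. What do you use to follow them?

A: By bond order is meant the Wiberg bond order in the IAO basis, by charge the IAO charge, at B3LYP-D3(BJ)/def2-SVP. On sulfur the calculation pairs S8 with a charge of 0.83 e at the reactant end of the path with S8 with a charge of 0.61 e at the transition state. On nitrogen the pair is N9 with a charge of -0.66 e at the reactant end of the path and N9 with a charge of -0.57 e at the transition state. The two carbons that trade partners have C4 with a charge of -0.35 e at the reactant end of the path and C4 with a charge of -0.26 e at the transition state, and then C6 with a charge of -0.26 e at the reactant end of the path and C6 with a charge of -0.20 e at the transition state.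

B: How far have the bonds come?

A: The bond orders begin with a bond order of 0.22 for C6-N9 and a bond order of 0.47 for C4-S8. The allyl fragment carries a bond order of 1.36 for C1-C4 and a bond order of 1.61 for C6-C1. C6-N9 stands at 22% of its change in bond order, and C4-S8 stands at 45% of its change in bond order. At the transition state, C4-S8 is further along than C6-N9, with a synchronicity of 0.65 at the transition state. On average the two forming and breaking bonds stand at 33% of their change in bond order at the transition state. The blind forecast that the transition state would be early holds: the saddle point is early.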